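`O=[C:2]=[CH:8]Cl.CC(C)OC[CH:9]=[O:6]`

Bonds come at the start. C8-C9 forms. C2-O6 forms. C8-C2 drops to a single bond, and C9-O6 drops to a single bond. Nothing on my list breaks outright. I have `O=[C:2]=[CH:8]Cl` and `CC(C)OC[CH:9]=[O:6]` on the left and `CC(C)OC[C@H:9]1[O:6][C:2](=O)[C@@H:8]1Cl` on the right. C8 carries the chlorine and C2 keeps its exocyclic oxygen. C9 is the aldehyde carbon, O6 is its oxygen, and the ether chain stays on C9. The four atoms C2, C8, C9 and O6 end up linked in turn, so the product holds a four-membered ring.

I pin down what is open. How high is the saddle point between these two molecules? How much does that number depend on the level that counts it? Where does the product lie at each level?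

I work from one set of structures: the saddle point and the minima on both sides, optimised at B3LYP-D3(BJ)/def2-SVP. Every other level is a single point on those geometries. For the bookkeeping, barriers are counted from the separated molecules; unless something else is named they are given in electronic energy, in the gas phase, at B3LYP-D3(BJ)/def2-SVP.

I take the levels one functional after another, and one basis set after another within each. I begin by keeping the functional of the geometry and changing the basis set. Set against B3LYP-D3(BJ)/def2-SVP, B3LYP-D3(BJ)/def2-TZVP//B3LYP-D3(BJ)/def2-SVP raises the barrier, counted from the separated molecules, by 2.6 kcal/mol, both in electronic energy in the gas phase. Now I change the functional and go back to the basis set of the geometry. Set against B3LYP-D3(BJ)/def2-SVP, PBE0-D3(BJ)/def2-SVP//B3LYP-D3(BJ)/def2-SVP lowers the barrier, counted from the separated molecules, by 1.9 kcal/mol, both in electronic energy in the gas phase. I keep that functional and take the other basis set. Set against B3LYP-D3(BJ)/def2-SVP, PBE0-D3(BJ)/def2-TZVP//B3LYP-D3(BJ)/def2-SVP moves the barrier, counted from the separated molecules, by 0.6 kcal/mol, which counts as about the same, both in electronic energy in the gas phase. One level remains, with its own functional and its own basis set. Set against B3LYP-D3(BJ)/def2-SVP, ωB97X-D/6-311+G(d,p)//B3LYP-D3(BJ)/def2-SVP raises the barrier, counted from the separated molecules, by 5.5 kcal/mol, both in electronic energy in the gas phase.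

Those are the shifts. I turn to the barriers themselves, in the same order. On the geometries optimised at B3LYP-D3(BJ)/def2-SVP, the saddle point's and those of the minima on both sides, the barrier in electronic energy above the separated molecules in the gas phase comes to 11.2 kcal/mol at B3LYP-D3(BJ)/def2-SVP, 13.7 kcal/mol at B3LYP-D3(BJ)/def2-TZVP, 9.3 kcal/mol at PBE0-D3(BJ)/def2-SVP, 10.5 kcal/mol at PBE0-D3(BJ)/def2-TZVP and 16.7 kcal/mol at ωB97X-D/6-311+G(d,p).

That leaves the product side, which I take level by level. Going from the two molecules to the ring, the calculation gives a reaction energy of -40.6 kcal/mol in electronic energy between the separate, relaxed molecules of the two sides at B3LYP-D3(BJ)/def2-SVP in the gas phase. Next in my order stands a reaction energy of -34.3 kcal/mol in electronic energy between the separate, relaxed molecules of the two sides at B3LYP-D3(BJ)/def2-TZVP//B3LYP-D3(BJ)/def2-SVP in the gas phase. Then comes a reaction energy of -48.6 kcal/mol in electronic energy between the separate, relaxed molecules of the two sides at PBE0-D3(BJ)/def2-SVP//B3LYP-D3(BJ)/def2-SVP in the gas phase. After that I note a reaction energy of -43.8 kcal/mol in electronic energy between the separate, relaxed molecules of the two sides at PBE0-D3(BJ)/def2-TZVP//B3LYP-D3(BJ)/def2-SVP in the gas phase. The remaining level closes the list with a reaction energy of -40.5 kcal/mol in electronic energy between the separate, relaxed molecules of the two sides at ωB97X-D/6-311+G(d,p)//B3LYP-D3(BJ)/def2-SVP in the gas phase.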